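`c1(-c2nnc(SCCCCC)s2)n(nc(CC)[c:2]1[Cl:6])C.Fc1cc[c:1]([O-:7])cc1`

Take the bonds C2-O7 and C2-Cl6 in this reaction: `c1(-c2nnc(SCCCCC)s2)n(nc(CC)[c:2]1[Cl:6])C.Fc1cc[c:1]([O-:7])cc1>>C(CC)CCSc1sc(-c2[c:2](c(CC)nn2C)[O:7][c:1]2ccc(cc2)F)nn1.[Cl-:6]`. In the substrate, Cl6 is bonded to C2, a carbon of a five-membered ring that holds two nitrogens. In the 4-fluorophenoxide, O7 carries the negative charge and is bonded to C1. C2-O7 forms and C2-Cl6 breaks, and on the product side the negative charge stands on the chloride. As drawn, the step is an attack by an anionic nucleophile on an aromatic carbon that carries a halogen.

You want the barrier of this step, and one saddle point can be quoted as several correct numbers. Which kind of energy do you mean? And from which zero do you count?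

Let us fix a convention. Throughout, gas-phase electronic energy is meant, measured from the separated molecules, if nothing else is said. The neural network potential OrbMol v2 yielded both geometries and energies.

How high is the saddle point, then? The calculation gives you a barrier that comes to 11.8 kcal/mol in electronic energy above the isolated molecules. The path started from one starting conformer.

Now take the kind of energy. You go from the bare electronic energy to free energy, and there the soft vibrations need a word. In the treatment after Grimme, each vibration's entropy lies between that of a harmonic oscillator and that of a free rotor, the softer the vibration the closer to the rotor, while zero-point energy and enthalpy stay harmonic. Make that change, and free energy (low modes treated after Grimme, 298 K, 1 atm) instead of electronic energy lifts the barrier from the separated molecules by 13.9 kcal/mol. You now have a barrier that comes to 25.7 kcal/mol in free energy above the isolated molecules.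

What about the zero? With two partners you have a second choice, the minimum that the two form with each other. How far apart are the two zeros? The electronic barrier is 20.0 kcal/mol higher from the two partners' complex than from the isolated molecules. That second zero gives you a barrier that comes to 31.8 kcal/mol in electronic energy above the complex of both partners. Its free-energy counterpart is a barrier that comes to 31.6 kcal/mol in free energy above the complex of the two partners.

And where does the step lead? The computation yields a -22.5 kcal/mol reaction energy in electronic energy between the two end minima, where the products lie together as one complex (a count from the complex of the reactants, not from the isolated molecules). The potential was fitted to ωB97M-V with def2-TZVPD. One shift fitted to DFT on steps of this kind lowered the energy of the saddle point by three tenths of a kcal/mol.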